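`N#C[C:9]#[N+:8][O-:7].C[C:5]1=[CH:3]CCCC1=O`

The ring of atoms in which the bonds change holds C9, N8, O7, C5 and C3, five atoms at the saddle point of the reaction `N#C[C:9]#[N+:8][O-:7].C[C:5]1=[CH:3]CCCC1=O>>C[C@@:5]12C(=O)CCC[C@@H:3]1[C:9](C#N)=[N:8][O:7]2`. The step drawn here, read from left to right, is a 1,3-dipolar cycloaddition of a nitrile oxide to an alkene.

The nitrile oxide `N#C[C:9]#[N+:8][O-:7]` supplies three of these atoms as one chain: C9 is joined by a triple bond to N8, and N8 is joined to O7. As drawn, N8 carries a formal positive charge and O7 a formal negative charge. C9 bears the cyano group. The alkene `C[C:5]1=[CH:3]CCCC1=O` supplies the other two atoms, C5 and C3, which are joined by a double bond inside its carbocycle. This carbocycle has six members: C5, C3, three methylene groups and a carbonyl carbon. C5 bears a methyl group and is bonded directly to the carbonyl carbon, so the double bond and the ketone group are neighbours. C3 bears one hydrogen and is bonded to a ring methylene group.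

Two bonds form between the partners. C9-C3 joins the cyano-bearing carbon of the nitrile oxide to the alkene carbon that bears hydrogen. O7-C5 joins the oxygen to the alkene carbon that bears the methyl group. C3-C5 drops to a single bond. C9-N8 is drawn as a triple bond on the left and as a double bond on the right. No bond breaks as drawn, and the formal charges on N8 and O7 are absent from the product `C[C@]12ON=C(C#N)[C@H]1CCCC2=O`.

That product is bicyclic. The carbocycle keeps all six of its atoms, and a new ring through O7, N8 and C9 shares the C3-C5 bond with it. C5 now has four neighbours other than hydrogen: the methyl group, the carbonyl carbon, C3 and O7. C3 has the hydrogen, a ring methylene group, C5 and C9. Both atoms are drawn as stereocentres. C9 keeps the cyano group and stands in the new ring between C3 and N8.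

At B3LYP-D3(BJ)/def2-SVP in the gas phase: electronic energies, counted from the complex of the two partners; a bond's progress is the share made of its change in Wiberg bond order between the path's two ends. This step's barrier is 13.3 kcal/mol and its reaction energy -32.0 kcal/mol. The saddle point has C9-C3 at 2.19 Å (bond order 0.29) and O7-C5 at 2.49 Å (bond order 0.15). There the two forming bonds have come 24% of their way on the mean; in its class, 1,461 steps computed alike, the median is 26% and eight of ten lie between 21% and 31%: this step lies inside that span. Up to a reaction energy of -34.6 kcal/mol, their median, these steps make up the more downhill half, with saddle points at a median of 24%; the other half at 29%: in this class the bonds have come less far at the saddle points of the more downhill steps; this step is of the less downhill half. Three classes, computed alike and ordered by their median reaction energies, each with that median and, behind it, the median of how far the bonds have come at its saddle points: this step's class, 1,461 steps: -34.6 kcal/mol, 26%; a 4 pi electrocyclic ring closure of a pentadienyl cation, 43 steps: -19.5 kcal/mol, 29%; an electrocyclic ring opening of a cyclobutene, 210 steps: -9.5 kcal/mol, 45%. Eight of ten or more of the steps of this step's class keep within 5 points of its median; allow for as much on a next step of the class; less far the more downhill that next step is. With the geometries unchanged, a better level, ωB97M-V/def2-TZVP, gives this step a reaction energy of -45.1 kcal/mol. At ωB97M-V/def2-TZVP the median reaction energy for this step's class would be about -45 kcal/mol in place of -34.6 kcal/mol.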